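`C[C:10](C)=[CH:8]C(F)(F)F.C1CC1[C:1](=[O:2])[O:7][OH:3]`

Exam question: what does replacing the trifluoromethyl group on C8 with a cyanomethyl group do to the barrier and the transition state of this oxygen transfer to the double bond?

In `C[C:10](C)=[CH:8]C(F)(F)F.C1CC1[C:1](=[O:2])[O:7][OH:3]>>C[C:10]1(C)[C@@H:8](C(F)(F)F)[O:3]1.C1CC1[C:1]([OH:2])=[O:7]` three bonds form, C10-O3, C8-O3 and H3-O2, and two break, O3-H3 and O3-O7. The cyanomethyl member, `C[C:10](C)=[CH:8]CC#N` with the same acid, makes and breaks the same bonds. O3 ends up in a ring with C10 and C8, while H3 moves over to O2. C10-C8 drops to a single bond. O7-C1 rises to a double bond, and C1-O2 drops to a single bond.

The varied group stands on C8, an atom that gains a bond. C10, the other carbon of the double bond, carries two methyl groups in both members. In the cyanomethyl member, a methylene carbon stands between C8 and the cyano group.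

How high is the barrier in each member, and how far has each bond come at the transition state? The level here is ωB97M-V/def2-TZVP//B3LYP-D3(BJ)/def2-SVP in the gas phase and the kind of energy electronic energy, save where another is named; a barrier is measured from the separated molecules. In the calculation, from the trifluoromethyl member to the cyanomethyl member the barrier in electronic energy above the separated molecules at ωB97M-V/def2-TZVP//B3LYP-D3(BJ)/def2-SVP in the gas phase goes down by 4.8 kcal/mol, from 25.4 kcal/mol to 20.6 kcal/mol.

Bond orders are Wiberg bond orders in the IAO basis, at B3LYP-D3(BJ)/def2-SVP. The group sits on C8, and the next bond to ask about is C8-O3. How far has it come, compared with the two bonds to H3? At the transition state of the trifluoromethyl member, C8-O3 is further along than H3-O2, and at the transition state of the trifluoromethyl member, C8-O3 is further along than O3-H3. At the transition state of the cyanomethyl member, C8-O3 is further along than H3-O2, and at the transition state of the cyanomethyl member, C8-O3 is further along than O3-H3.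

Where does C10-O3, the other new bond to O3, stand in the cyanomethyl member? C10-O3 is further along than O3-H3 at the transition state of the cyanomethyl member, and at the transition state of the cyanomethyl member, C10-O3 is less advanced than O3-O7.

What of O3-O7, the bond that frees O3 from the acid? At the transition state of the trifluoromethyl member, O3-O7 is further along than H3-O2, and at the transition state of the trifluoromethyl member, O3-H3 is less advanced than O3-O7. At the transition state of the cyanomethyl member, H3-O2 is less advanced than O3-O7, and at the transition state of the cyanomethyl member, O3-H3 is less advanced than O3-O7.

And the moving hydrogen? At the transition state of the trifluoromethyl member, H3-O2 and O3-H3 are about equally far along.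

Set side by side, the two members are about the same in the mean share of their change in bond order that the several forming and breaking bonds have made, the share of its change in bond order that C10-O3 has made, the share of its change in bond order that C8-O3 has made, the share of its change in bond order that H3-O2 has made, the share of its change in bond order that O3-H3 has made, the share of its change in bond order that O3-O7 has made and the synchronicity, all at the transition state. As for the place of the saddle point on the path, the transition state is early in both members.

The step ends in the epoxide `CC1(C)O[C@@H]1C(F)(F)F` or `CC1(C)O[C@H]1CC#N`, each beside the acid `O=C(O)C1CC1`. The trifluoromethyl member comes to a reaction energy of -50.2 kcal/mol in electronic energy between the separate, relaxed molecules of the two sides at ωB97M-V/def2-TZVP//B3LYP-D3(BJ)/def2-SVP in the gas phase for the trifluoromethyl member. The cyanomethyl member comes to a reaction energy of -53.6 kcal/mol in electronic energy between the separate, relaxed molecules of the two sides at ωB97M-V/def2-TZVP//B3LYP-D3(BJ)/def2-SVP in the gas phase for the cyanomethyl member. In the calculation, the reaction energy in electronic energy between the separate, relaxed molecules of the two sides at ωB97M-V/def2-TZVP//B3LYP-D3(BJ)/def2-SVP in the gas phase for the cyanomethyl member, -53.6 kcal/mol, is lower than that for the trifluoromethyl member, -50.2 kcal/mol.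

The two barriers can also be set side by side with the method used for the geometries: the barrier in electronic energy above the separated molecules at B3LYP-D3(BJ)/def2-SVP in the gas phase for the trifluoromethyl member, 13.3 kcal/mol, is higher than that for the cyanomethyl member, 9.0 kcal/mol.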